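`C[C@H:7]([C:2](C(F)(F)F)=[O:9])[Si:4](C)(C)C`

Two bonds carry this step: Si4-O9 has to form and Si4-C7 has to break, in `C[C@H:7]([C:2](C(F)(F)F)=[O:9])[Si:4](C)(C)C>>C/[CH:7]=[C:2](\C(F)(F)F)[O:9][Si:4](C)(C)C`. Let us read the left side slowly. C7 is a stereocentre holding a hydrogen, a methyl group, the silicon Si4 and the carbonyl carbon C2. C2 carries the trifluoromethyl group and is doubly bonded to O9, and O9 is bonded to nothing else. Si4 bears three methyl groups, and these stay on it on both sides of the arrow. Now the right side. Si4 is bonded to O9, O9 is singly bonded to C2, and C2 is doubly bonded to C7, which keeps its hydrogen and its methyl group. So the silicon group has moved from one end of the chain C7, C2, O9 to the other. The drawing also changes the chain itself: C7-C2 rises to a double bond and C2-O9 drops to a single bond. The step drawn here, read from left to right, is a 1,3-shift of a silyl group from carbon to oxygen.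

Let us put the two axes on the board. For the profile, what follows is electronic energy at B3LYP-D3(BJ)/def2-SVP in the gas phase wherever nothing else is named, with each barrier counted from the minimum at the reactant end of the path. By bond order is meant the Wiberg bond order in the IAO basis.

Now we walk along the path. The atom to watch is Si4, with its two partners O9 and C7. Looking at those two contacts, we find that at 1% of the stretch of the path in which the bonds change the electronic energy at B3LYP-D3(BJ)/def2-SVP in the gas phase is 12.2 kcal/mol above the minimum at the reactant end of the path, with Si4-O9 at 2.57 Å (bond order 0.06), Si4-C7 at 2.00 Å (0.73).

Where does the transition state lie? The transition state lies at 51% of the stretch of the path in which the bonds change.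

How high does the path reach there? The calculation finds a barrier in electronic energy above the minimum at the reactant end of the path at B3LYP-D3(BJ)/def2-SVP in the gas phase that comes to 33.1 kcal/mol. Beside it on the board we write a barrier in electronic energy above the minimum at the reactant end of the path at ωB97M-V/def2-TZVP//B3LYP-D3(BJ)/def2-SVP in the gas phase that comes to 30.0 kcal/mol.

How far have the two bonds at Si4 come by then, in bond order? The two forming and breaking bonds have made 52% of their change in bond order at the transition state, on average: by that measure (under 40% early, over 60% late) it is central; where it lies on the way, in per cent of the stretch, is another measure. The path runs in one stage.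

We look again at Si4 and its partners O9 and C7: at 99% of the stretch of the path in which the bonds change the electronic energy at B3LYP-D3(BJ)/def2-SVP in the gas phase is 12.6 kcal/mol above the minimum at the reactant end of the path, with Si4-O9 at 1.77 Å (bond order 0.66), Si4-C7 at 2.79 Å (0.03). At 99% of that stretch the path is not yet at its end: the energy there lies 25.5 kcal/mol above the minimum at the product end of the path. For the step as a whole we have a reaction energy in electronic energy between the minima at the two ends of the path at B3LYP-D3(BJ)/def2-SVP in the gas phase that comes to -12.9 kcal/mol.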